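Let us start with what stands on the board. The first molecule, `C/[N+:3]([CH2-:8])=[CH:5]/C#N`, has a positively charged nitrogen N3 in the middle, carrying a methyl group. On one side of N3 sits C8, a bare methylene end with the formal negative charge; on the other sits C5, which bears the cyano group. The second molecule, `C1CC1[CH:2]=[CH2:9]`, is an alkene whose inner carbon C2 carries a cyclopropyl ring and whose outer carbon C9 carries only hydrogens. In the product `C[N:3]1[CH2:8][C@@H:2](C2CC2)[CH2:9][C@H:5]1C#N` the bonds C5-C9 and C8-C2 are new bonds, and the drawn ring has five members. The transition state we discuss has the exo shape.

What would one say about the energies from the drawing alone? The forecaster reasoned that such a stabilised ylide should react readily with a plain alkene. It thought that the alkene lacks an activating acceptor, so the barrier should not be tiny. The forecaster expected some further cost for distorting both partners. For the reaction energy, the forecaster argued that two pi bonds would be traded for two sigma bonds. It reasoned that quenching the formal charge separation should release much energy, and that the new saturated ring should cost nearly nothing.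

Now we need a convention: barriers are counted from the separated molecules; unless something else is named they are given in electronic energy, in the gas phase, at ωB97M-V/def2-TZVP//B3LYP-D3(BJ)/def2-SVP. For the climb to the saddle point we get a barrier of 2.1 kcal/mol in electronic energy above the separated molecules at ωB97M-V/def2-TZVP//B3LYP-D3(BJ)/def2-SVP in the gas phase. The blind forecast of 13.0 kcal/mol for the barrier in electronic energy above the separated molecules at ωB97M-V/def2-TZVP//B3LYP-D3(BJ)/def2-SVP in the gas phase came out 10.9 kcal/mol too high. On the other side of the saddle point, the pyrrolidine comes with a reaction energy of -65.2 kcal/mol in electronic energy between the separate, relaxed molecules of the two sides at ωB97M-V/def2-TZVP//B3LYP-D3(BJ)/def2-SVP in the gas phase. As for the overall energy change, the blind forecast of -46.0 kcal/mol for the reaction energy in electronic energy between the separate, relaxed molecules of the two sides at ωB97M-V/def2-TZVP//B3LYP-D3(BJ)/def2-SVP in the gas phase came out 19.2 kcal/mol too high.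

The same saddle point can be quoted in other kinds of energy. With vibrations at rest included, going from electronic energy to electronic energy with zero-point energy at B3LYP-D3(BJ)/def2-SVP in the gas phase raises the barrier, counted from the separated molecules, by 1.9 kcal/mol. One step on, going from electronic energy to enthalpy at B3LYP-D3(BJ)/def2-SVP in the gas phase moves the barrier, counted from the separated molecules, by 1.0 kcal/mol, which counts as about the same. Then the free energy: the calculation finds a barrier of 17.9 kcal/mol in free energy (harmonic, 1 atm) above the separated molecules at ωB97M-V/def2-TZVP//B3LYP-D3(BJ)/def2-SVP in the gas phase. Soft vibrations deserve a word: in the treatment after Grimme, each vibration's entropy is placed between that of a harmonic oscillator and that of a free rotor, closer to the rotor the softer the vibration, while zero-point energy and enthalpy stay harmonic. With that treatment we have a barrier of 17.7 kcal/mol in free energy (low modes after Grimme, 1 atm) above the separated molecules at ωB97M-V/def2-TZVP//B3LYP-D3(BJ)/def2-SVP in the gas phase. Changing the standard state as well leaves us with a barrier of 15.8 kcal/mol in free energy (low modes after Grimme, 1 M) above the separated molecules at ωB97M-V/def2-TZVP//B3LYP-D3(BJ)/def2-SVP in the gas phase.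

Finally, from where do we count? The two partners form a complex on their way in, and from that zero the optimised structures yield a barrier of 7.4 kcal/mol in electronic energy above the complex of the two partners at ωB97M-V/def2-TZVP//B3LYP-D3(BJ)/def2-SVP in the gas phase. At the level of the geometries, counted from the complex of the two partners the barrier in electronic energy at B3LYP-D3(BJ)/def2-SVP in the gas phase is 6.9 kcal/mol higher than counted from the separated molecules. Keep basis-set superposition in mind: with a double-zeta basis, partners that sit close use each other's basis functions, so the complex and the saddle point both come out a few kcal/mol too low relative to the separated molecules.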